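Both reactants, `CC(=O)OC[C:4]1=[CH:6][C@H:8](C)[S:2](=O)(=O)[CH2:1]1` and `CCC[C:4]1=[CH:6][C@@H:8](C)[S:2](=O)(=O)[CH2:1]1`, are five-membered rings in which a sulfur, S2, carrying two oxygens, stands between C1 and C8. C8 bears a methyl group, C1 is a methylene, and the ring double bond joins C4 and C6. Sulfur dioxide leaves, so C8-S2 and C1-S2 break. C8-C6 rises to a double bond, C4-C1 rises to a double bond, and C6-C4 drops to a single bond.

What differs between the two reactions? The group on C4 is acetoxymethyl in one member and propyl in the other. C4 holds no bond to S2; it stands next to C1, an atom whose bond to S2 is lost.

What should this change do to the barrier? The forecaster reasoned that C4 would feel the electronic change in the forming diene. It expected the propyl group to leave the barrier essentially where a methyl group would put it. The forecaster thought the ester oxygen of the acetoxymethyl group would draw density from the developing diene and might raise the barrier a little. It also reasoned that a weak contact of the ester with the sulfonyl region would stabilise the reactant more than the transition state. The forecaster concluded that the propyl member would have the lower barrier and put a figure on the gap.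

Energies are given in electronic energy at ωB97M-V/def2-TZVP//B3LYP-D3(BJ)/def2-SVP in the gas phase, unless something else is named, and a barrier is counted from the reactant at its lowest located minimum. On the direction of the effect, the blind forecast that the propyl member would have the lower barrier does not hold: the barrier in electronic energy above the reactant at its lowest located minimum at ωB97M-V/def2-TZVP//B3LYP-D3(BJ)/def2-SVP in the gas phase for the propyl member, 33.3 kcal/mol, is higher than that for the acetoxymethyl member, 30.7 kcal/mol. The blind forecast of 1.2 kcal/mol for the gap by which the propyl member would lie below the other, both barriers taken in electronic energy above the reactant at its lowest located minimum at ωB97M-V/def2-TZVP//B3LYP-D3(BJ)/def2-SVP in the gas phase, came out 3.8 kcal/mol too large.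

How far apart do the two barriers stand? In the calculation, the barrier in electronic energy above the reactant at its lowest located minimum at ωB97M-V/def2-TZVP//B3LYP-D3(BJ)/def2-SVP in the gas phase of the propyl member lies 2.6 kcal/mol above that of the acetoxymethyl member.

What do the transition states look like around S2? The varied group stands on C4, next to C1. The bond to look at now is C1-S2. C1-S2 at the transition state of the propyl member, 2.14 Å, is shorter than that bond at the transition state of the acetoxymethyl member, 2.22 Å. For the other breaking bond, C8-S2 at the transition state of the propyl member, 2.48 Å, is longer than that bond at the transition state of the acetoxymethyl member, 2.40 Å. Within the acetoxymethyl member, C1-S2 at the transition state of the acetoxymethyl member, 2.22 Å, is shorter than C8-S2, 2.40 Å. The propyl member has its own pair: C1-S2 at the transition state of the propyl member, 2.14 Å, is shorter than C8-S2, 2.48 Å.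

How far have the two breaking bonds come? By bond order is meant the Wiberg bond order in the IAO basis, at B3LYP-D3(BJ)/def2-SVP. The mean share of their change in bond order that the two breaking bonds have made at the transition state of the acetoxymethyl member, 54%, and that at the transition state of the propyl member, 53%, are about the same, and the transition state is central in both members.

How evenly do they change? The synchronicity at the transition state of the acetoxymethyl member, 0.87, is larger than that at the transition state of the propyl member, 0.81. Within the propyl member, at the transition state of the propyl member, C1-S2 is less advanced than C8-S2.

Where does the step end? The reaction energy in electronic energy between the separate, relaxed molecules of the two sides at ωB97M-V/def2-TZVP//B3LYP-D3(BJ)/def2-SVP in the gas phase for the propyl member, 19.2 kcal/mol, is higher than that for the acetoxymethyl member, 17.7 kcal/mol.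

The optimised structures carry barriers of their own: the barrier in electronic energy above the reactant at its lowest located minimum at B3LYP-D3(BJ)/def2-SVP in the gas phase for the propyl member, 19.5 kcal/mol, is higher than that for the acetoxymethyl member, 16.2 kcal/mol.

Which distance goes with the barrier in this pair?

In this pair the lower barrier in electronic energy above the reactant at its lowest located minimum at ωB97M-V/def2-TZVP//B3LYP-D3(BJ)/def2-SVP in the gas phase goes with the longer C1-S2 distance at the transition state.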